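What has to change in the bonds of `CS[C:6]([O:1][CH2:4][C:2](c1ccco1)=[CH2:9])=[S:5]>>CS[C:6](=[O:1])[S:5][CH2:9][C:2](c1ccco1)=[CH2:4]`, and what sits at the reacting atoms? The bond S5-C9 has to form and the bond O1-C4 has to break. As drawn, from left to right, this step is a [3,3] rearrangement of an O-allylic thiono compound to the S-allylic thiolo compound, drawn as one step. The reactant, `[CH2:9]=[C:2]([CH2:4][O:1][C:6](=[S:5])SC)c1ccco1`, is a thiocarbonyl compound: C6 has a double bond to S5 and single bonds to O1 and to the sulfur of a methylthio group. O1 carries the methylene carbon C4, C4 is joined to C2, and C2 has a double bond to the methylene carbon C9. These six atoms, S5, C6, O1, C4, C2 and C9, form an open chain with S5 and C9 at its ends. C2 also bears a furan ring, through the ring carbon next to the furan oxygen. The product is `[CH2:4]=[C:2]([CH2:9][S:5][C:6](=[O:1])SC)c1ccco1`, a carbonyl compound. C6-O1 rises to a double bond and S5-C6 drops to a single bond. O1 now has C6 as its only partner, and C6 is bonded to two sulfur atoms, S5 and that of the methylthio group. In the carbon part of the chain, C4-C2 rises to a double bond and C2-C9 drops to a single bond. C4 is a terminal methylene carbon, and C9 is the methylene carbon bound to S5. The comparison is of electronic energies in the gas phase; the geometries come from B3LYP-D3(BJ)/def2-SVP and stay the same at both levels; a reaction energy is the difference between the reactant and the product, each at its lowest located minimum. For this step the calculation gives a reaction energy of -14.7 kcal/mol at M06-2X/def2-TZVP and of -16.0 kcal/mol at ωB97M-V/def2-TZVP; that is a shift of -1.3 kcal/mol. In this class, with 344 steps counted, the shift has its median at -1.4 kcal/mol; -1.8 kcal/mol to -1.1 kcal/mol holds eight of ten; this step, one of those counted, lies inside that span. On a further step of the class, the class's rule gives that step's reaction energy at ωB97M-V/def2-TZVP as the one at M06-2X/def2-TZVP less 1.4 kcal/mol, with a margin of 0.4 kcal/mol, that span's farthest reach from its median; what the margin covers is the shift's spread among the counted steps, not the error of either level. Applied to this step, the rule turns -14.7 kcal/mol into -16.1 kcal/mol (less 1.4 kcal/mol); the value computed at ωB97M-V/def2-TZVP is -16.0 kcal/mol, 0.1 kcal/mol away, inside the margin.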